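Notes to self on the thiolate plus bromoacetonitrile substitution, starting from the reactant end where the two partners are still intact. The whole thing as drawn is `C[S-:6].N#C[CH2:5][Br:8]>>C[S:6][CH2:5]C#N.[Br-:8]`.

The partners are `C[S-:6]`, a methyl group on a sulfur that carries the formal negative charge, and `N#C[CH2:5][Br:8]`, where the methylene carbon C5 holds the cyano group on one side and Br8 on the other. The products are the thioether `C[S:6][CH2:5]C#N` and free bromide `[Br-:8]`. Reading the two sides against each other, only two bonds are involved. S6-C5 forms. C5-Br8 breaks. The formal charge starts on S6 and ends on Br8. The methyl group on sulfur and the cyano group are drawn the same on both sides, so I leave them alone.

Questions to carry along the path. Where does the transition state lie in the stretch in which the bonds change? How high is the barrier? Do the two bond changes come in one go, or is there a pause between them? What do the two distances at C5 look like at the top, and what near the product end?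

Conventions, so I do not mix things up when I reread this: the level is B3LYP-D3(BJ)/ma-def2-SVP (with p functions on hydrogen) in a conductor-like polarizable continuum model of acetonitrile and the energies are given in electronic energy, unless something else is named; a barrier is counted from the complex of the two partners; the geometries were optimised in that medium too. And for everything about bonding, the bond orders are of Wiberg's kind, in the IAO basis and the charges are IAO charges.

Shape of the path, to know what kind of walk this is: along the path the bonds change in one stage. That means one saddle point to look for and nothing to hunt for in between.

Now the location of the top. In the calculation the transition state comes at 24% of the stretch of the path in which the bonds change, and judged by how far the bond changes have come, the transition state is early.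

What to look at in the molecule there is C5 with its two partners, sulfur on one hand and bromine on the other, each with a distance and a bond order. The optimised path says that at 24% of the stretch of the path in which the bonds change the electronic energy at B3LYP-D3(BJ)/ma-def2-SVP (with p functions on hydrogen) in a conductor-like polarizable continuum model of acetonitrile is 1.9 kcal/mol above the complex of the two partners, with S6-C5 at 2.76 Å (bond order 0.26), C5-Br8 at 2.27 Å (0.61).

The height of that point, written as a barrier, is a barrier of 1.9 kcal/mol in electronic energy above the complex of the two partners at B3LYP-D3(BJ)/ma-def2-SVP (with p functions on hydrogen) in a conductor-like polarizable continuum model of acetonitrile. A single-point energy on the same geometries yields a barrier of 6.8 kcal/mol in electronic energy above the complex of the two partners at ωB97M-V/def2-TZVP//B3LYP-D3(BJ)/ma-def2-SVP (with p functions on hydrogen) in a conductor-like polarizable continuum model of acetonitrile. I keep both numbers side by side in these notes and remember that either is a model value.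

Next, how each bond moves through its own change. For the sulfur side, S6-C5 is half changed at 49% of the stretch of the path in which the bonds change. For the bromine side, C5-Br8 is half changed at 37% of that stretch.

Past the top, the thing to watch is again the pair of distances at C5, and where the energy stands relative to the starting complex. Is bromide already its own species by the end of the stretch, and is the thioether linkage at a bonded distance? Near the product end, at 96% of the stretch of the path in which the bonds change the electronic energy at B3LYP-D3(BJ)/ma-def2-SVP (with p functions on hydrogen) in a conductor-like polarizable continuum model of acetonitrile is 27.9 kcal/mol below the complex of the two partners, with S6-C5 at 2.04 Å (bond order 0.88), C5-Br8 at 2.93 Å (0.04).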